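I start with the drawing: `[H]/N=[C:6](/[CH3:5])[C:2](C)(C)[N:7]=O>>C[C:2](C)=[C:6]=N.O=[N:7][CH3:5]`. Left side first. C6 is an imine carbon. It carries the imine nitrogen with its hydrogen, the methyl group C5, and C2. C2 is the neighbour, and it has no hydrogen at all. Its four partners are two methyl groups, C6 and the nitrogen N7. N7 belongs to a nitroso group, joined to C2 and doubly bonded to oxygen. No ring is drawn on this side.

Right side now. I see two molecules. One is `C[C:2](C)=[C:6]=N`, with C2 doubly bonded to C6 and C6 doubly bonded to the nitrogen that carries the hydrogen. The other is `[CH3:5][N:7]=O`, where C5 is bonded to N7 and the oxygen is still in place. I check the carbons. Five on the left, four plus one on the right. Good. The two methyl groups on C2 come along untouched.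

Now the bookkeeping, and I commit to it. C5-N7 forms. C5-C6 breaks. C2-N7 breaks. C2-C6 rises to a double bond. One bond forms and two break, in the same step. The methyl group C5 travels from C6 to N7, and N7 leaves C2 with it. At the transition state the reacting atoms C5, C6, C2 and N7 form a ring of four atoms.

What should that cost, and how should it run? The forecaster reasoned that a four-centre shift of a methyl group would be costly because the methyl would have to pass sideways between two centres. The forecaster judged the C2-N7 bond to be weak because it would stand on a fully substituted carbon. It reasoned that this bond should stretch first. It reasoned that C5 would detach from C6 only afterward. The forecaster pictured both motions inside one saddle region. The forecaster concluded that the path would show two stages through a single transition state. The forecaster judged that this transition state would be central.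

Time to go to the calculation. Two conventions come first. Barriers are counted from the minimum at the reactant end of the path; unless something else is named they are given in electronic energy, in the gas phase, at B3LYP-D3(BJ)/def2-SVP. The bond orders are of Wiberg's kind, in the IAO basis.

I walk the path from the reactant end. Three bonds matter on the way: C5-N7, C5-C6 and C2-N7. I stop on the climb and read those three. At 24% of the stretch of the path in which the bonds change the electronic energy at B3LYP-D3(BJ)/def2-SVP in the gas phase is 60.5 kcal/mol above the minimum at the reactant end of the path, with C5-N7 at 2.16 Å (bond order 0.19), C5-C6 at 1.99 Å (0.69), C2-N7 at 1.68 Å (0.77).

Now the top. Where does the transition state lie? The transition state comes at 42% of the stretch of the path in which the bonds change. How high is it? The calculation gives a barrier of 72.5 kcal/mol in electronic energy above the minimum at the reactant end of the path at B3LYP-D3(BJ)/def2-SVP in the gas phase. Right beside it I set a barrier of 82.0 kcal/mol in electronic energy above the minimum at the reactant end of the path at ωB97M-V/def2-TZVP//B3LYP-D3(BJ)/def2-SVP in the gas phase. For the height, the blind forecast of 52.0 kcal/mol for the barrier in electronic energy above the minimum at the reactant end of the path at B3LYP-D3(BJ)/def2-SVP in the gas phase lies 20.5 kcal/mol under the calculated value. The blind forecast that the transition state would be central holds: judged by how far the bond changes have come, the transition state is central.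

I stay at the top for a moment. How do the other two bonds stand against the bond between C2 and N7? At the transition state, C5-C6 is further along than C2-N7. At the transition state, C5-N7 is further along than C2-N7.

Do the bonds change together or one after the other? I take each bond's midpoint in turn. I begin with the bond that C5 leaves. C5-C6 is half changed at 32% of the stretch of the path in which the bonds change. Now the bond that C5 makes. C5-N7 is half changed at 43% of that stretch. Now the bond that N7 leaves. C2-N7 is half changed at 56% of that stretch. About the sequence, the blind forecast that C2-N7 would change before C5-C6 along the path does not hold: along the path C2-N7 lags behind C5-C6. Turning to the shape of the path, the forecast that the path would run in two stages does not hold: the path has a single stage.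

One more look, past the top. I want to see what remains of C2-N7 and C5-C6 there. At 74% of the stretch of the path in which the bonds change the electronic energy at B3LYP-D3(BJ)/def2-SVP in the gas phase is 51.1 kcal/mol above the minimum at the reactant end of the path, with C5-N7 at 1.62 Å (bond order 0.90), C5-C6 at 2.55 Å (0.02), C2-N7 at 2.00 Å (0.30). At 74% of that stretch the path is not yet at its end: the energy there lies 24.6 kcal/mol above the minimum at the product end of the path. The step has a reaction energy in electronic energy between the minima at the two ends of the path at B3LYP-D3(BJ)/def2-SVP in the gas phase that comes to 26.5 kcal/mol.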